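Start with the bonds that have to be made and broken at the labelled atoms of this reaction: `O=[C:4]([N:5]=[N+:3]=[N-:2])[c:7]1cccc(Oc2ccccc2)c1>>[N:2]#[N:3].O=[C:4]=[N:5][c:7]1cccc(Oc2ccccc2)c1`. What do you see on the left? One molecule, the acyl azide `[N-:2]=[N+:3]=[N:5][C:4](=O)[c:7]1cccc(Oc2ccccc2)c1`. C4 is a carbonyl carbon with three neighbours: its oxygen, the ring carbon C7 and the azide nitrogen N5. The azide runs as a chain from N5 through N3 to N2, with a formal positive charge on N3 and a formal negative charge on N2. And on the right? Two molecules: dinitrogen, `N#N`, and the isocyanate `O=C=Nc1cccc(Oc2ccccc2)c1`. The step drawn here, read from left to right, is a Curtius rearrangement.

Now go through it bond by bond. Which bond is new? C7-N5 forms, so the benzene ring, attached to C4 on the left, stands on N5 on the right. Which bonds are lost? C7-C4 breaks, and N5-N3 breaks. That makes one bond formed and two broken, all in the same step. Two other bonds stay in place and change their order. C4-N5, drawn single in the azide, rises to a double bond. N3-N2, drawn double in the azide, rises to a triple bond. You can now follow each atom to its place on the right: N3 and N2 leave as the dinitrogen molecule, and C4 stands between its oxygen and N5, with a double bond to each.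

What does this step carry at the reacting atoms? C7 is a carbon of a six-membered benzene ring, and both of its ring neighbours bear hydrogen. A phenoxy group stands on that ring, meta to C7: count around from C7, past one ring carbon bearing hydrogen, and you reach the carbon that holds the phenoxy oxygen. That oxygen links the ring to a second benzene ring. On the left, C4 carries the oxygen, and N5 is bonded to C4 and N3 alone.

A bond's progress is the share made of its change in Wiberg bond order from end to end of the path; the energies, electronic, in the gas phase, at B3LYP-D3(BJ)/def2-SVP, count from the minimum at the reactant end of the path. The step has a barrier of 40.8 kcal/mol and a reaction energy of -47.9 kcal/mol. The saddle point in numbers: C7-N5 2.12 Å (bond order 0.18), C7-C4 1.56 Å (bond order 0.80) and N5-N3 1.77 Å (bond order 0.51). On the mean the three forming and breaking bonds have come 34% of their way at the saddle point; the 165 steps of its class computed alike show a median of 35%, eight of ten between 33% and 36%: this step lies at the lower edge of that span, within a point of its end. Cut in two at their median reaction energy, -47.7 kcal/mol, these steps stand so: the more downhill half has its saddle points at a median of 35%, the other half at 35%: within a point of each other: in this class the two halves do not part; this step is of the more downhill half. The 87 classes computed alike, cut in three by their median reaction energies: in the most downhill third (-107.9 kcal/mol to -31.5 kcal/mol) the classes' saddle points lie at a median of 27%, in the middle third at 39%, in the third at the uphill end (-9.5 kcal/mol to +39.7 kcal/mol) at 51%; this step's class, at -47.7 kcal/mol, is of the first third; for related steps textbooks know this direction, the more downhill the earlier the saddle point, as the Hammond postulate. Eight of ten or more of the steps of this step's class keep within 2 points of its median; allow for as much on a next step of the class. With the geometries unchanged, a better level, ωB97M-V/def2-TZVP, gives this step a barrier of 31.7 kcal/mol and a reaction energy of -55.7 kcal/mol. At ωB97M-V/def2-TZVP the median reaction energy for this step's class would be about -56 kcal/mol in place of -47.7 kcal/mol.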